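How far along its path does the saddle point of the step `[OH+]=C([C:2](C(F)(F)F)=[CH2:6])/[CH:8]=[CH:7]/C(F)(F)F>>OC1=[CH:8][C@H:7](C(F)(F)F)[CH2:6][C+:2]1C(F)(F)F` lie, and where does that stand among the steps of its class?

C6-C7 is the one bond to be made, and no bond is broken outright. C6-C2 drops to a single bond, and C8-C7 drops to a single bond. As drawn, from left to right, this step is a Nazarov cyclisation.

The reactant is a cation built on an open chain of five carbon atoms: C6, C2, a central carbon, C8 and C7. The central carbon bears an oxygen through a double bond, and that oxygen carries one hydrogen and the formal positive charge. Two carbon-carbon double bonds flank the central carbon: one joins C2 to C6, the other joins C8 to C7.

The substituents at the reacting atoms are few. C6 is a methylene end with two hydrogens. C2 carries a trifluoromethyl group and stands next to the central carbon. C8 also stands next to the central carbon and carries one hydrogen. C7 carries one hydrogen and a trifluoromethyl group. Each of the two double bonds thus holds one trifluoromethyl group: on C2 at the inner position of its double bond, and on C7 at the outer position, one of the two atoms where the new bond closes.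

Closure of C6-C7 joins the two ends of the chain, so a ring of five carbon atoms appears: the central carbon, C8, C7, C6 and C2. In the product the central carbon carries a hydroxyl group through a carbon-oxygen single bond, and a double bond runs from that carbon to C8. C7 now has four single bonds, to hydrogen, the trifluoromethyl group, C6 and C8, and is a stereocentre as drawn. C6 is a ring methylene between C7 and C2. The formal positive charge stands on C2, which keeps its trifluoromethyl group and is bonded to three carbon atoms. The species as a whole carries a single positive charge on both sides of the arrow.

How far has the new bond C6-C7 come at the saddle point?

Energies are electronic, at B3LYP-D3(BJ)/def2-SVP in the gas phase, counted from the minimum at the reactant end of the path; how far a bond has come means the share made of its change in Wiberg bond order between the path's two ends. 18.8 kcal/mol is the barrier, -4.3 kcal/mol the reaction energy. The saddle point in numbers: C6-C7 2.10 Å (bond order 0.43). There the forming bond has come 41% of its way; in its class, 48 steps computed alike, the median is 43% and eight of ten lie between 32% and 51%: this step lies inside that span. Cut in two at their median reaction energy, -4.2 kcal/mol, these steps part so: the half with the lower reaction energies has its saddle points at a median of 36%, the other half at 48%: in this class the bonds have come less far at the saddle points of the steps with the lower reaction energies; this step is of the half with the lower reaction energies. Three classes computed alike, in the order of their median reaction energies, each with that median and with the median of how far the bonds have come at its saddle points: a 1,3-dipolar cycloaddition of a nitrone to an alkyne, 228 steps: -43.2 kcal/mol, 31%; a Wolff rearrangement, 96 steps: -23.2 kcal/mol, 40%; this step's class, 48 steps: -4.2 kcal/mol, 43%. In this step's class the bonds have come within 11 points of the class's median in eight of ten or more of the steps: so much to allow for on a next step of the class; less far the lower that next step's reaction energy. At the more reliable ωB97M-V/def2-TZVP the median reaction energy for the Wolff rearrangement would be about -33 kcal/mol in place of -23.2 kcal/mol.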